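`N/[C:9](=[N:2]\O)[O:7][CH:5]=O`

Making C5-N2 and breaking C5-O7: that is the job in `N/[C:9](=[N:2]\O)[O:7][CH:5]=O>>N[C:9]([N:2](O)[CH:5]=O)=[O:7]`. In this step, as in every member of its class, a carbon-nitrogen bond forms, a carbon-oxygen bond breaks, a carbon-oxygen single bond becomes a double bond and a carbon-nitrogen double bond becomes a single bond; the members are steps that start from one molecule, all from two public data sets and recomputed here. For the class it counts which bonds change and which of them share an atom, nothing else in the molecule; no member has more than 9 non-hydrogen atoms.

What are you looking at on the left? You have one open-chain molecule built round C9, which carries three neighbours: an amino group, N2 through a double bond, and O7 through a single bond. N2 bears a hydroxyl group. O7 is the bridge to C5, and C5 is a formyl carbon, with its hydrogen and its own doubly bonded oxygen, so that end of the molecule is a formate ester. Which atoms take part? Four of them: C5, O7, C9 and N2. Note that O7 and N2 are both attached to C9, and that N2 stands three bonds from C5, through C9 and O7. Now watch the formyl carbon. C5-N2 forms and C5-O7 breaks, so C5 changes its partner from oxygen to nitrogen. C9-O7 rises to a double bond and C9-N2 drops to a single bond. What does that make? A urea: O7 is now a carbonyl oxygen on C9, and N2 bears the formyl group. And what do the reacting atoms make at the saddle point? There C5, N2, C9 and O7 form a ring of four atoms.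

Barriers from the minimum at the reactant end of the path, in electronic energy, in the gas phase, on geometries optimised at B3LYP-D3(BJ)/def2-SVP. The barrier of this step: 22.8 kcal/mol at B3LYP-D3(BJ)/def2-SVP; 24.0 kcal/mol at ωB97M-V/def2-TZVP; the move, +1.2 kcal/mol. The 50 steps of its class computed alike show +1.5 kcal/mol in the median for that change, eight of ten between +0.1 kcal/mol and +4.7 kcal/mol: this step lies inside that span. Here the allowance outweighs the class's median move, +1.5 kcal/mol; take the barrier at B3LYP-D3(BJ)/def2-SVP of a next step computed alike and add the median of its class; the barrier at ωB97M-V/def2-TZVP should lie within 3.2 kcal/mol of that: the sum lay that near in eight of ten or more of the steps counted. On this step itself the barrier at B3LYP-D3(BJ)/def2-SVP lies 1.2 kcal/mol from the one at ωB97M-V/def2-TZVP; the median added brings it to 24.3 kcal/mol, 0.3 kcal/mol away: within the allowance. The 50 steps counted include this step.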